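The bonds to be made and broken are read from the labelled reaction `CCC[C:6]#[N+:5][S-:8].FC(F)(F)[C:2]#[CH:7]>>CCC[c:6]1[n:5][s:8][cH:7][c:2]1C(F)(F)F`. As drawn, from left to right, this step is a 1,3-dipolar cycloaddition of a nitrile sulfide to an alkyne. The left side holds two molecules. One is a nitrile sulfide with a propyl chain on C6; C6 is triple-bonded to N5, which bears the formal positive charge, and N5 is singly bonded to the terminal S8, which bears the formal negative charge. The other is trifluoropropyne, whose triple bond C2-C7 has the trifluoromethyl group on C2 and a hydrogen on C7. The right side holds one molecule, with a five-membered ring of one nitrogen, one sulfur and three carbons, and it carries no formal charge. No link between two atoms is gone on the product side: C6-N5 and C2-C7 are drawn as triple bonds on the left and as ring bonds on the right. C6-C2 is a new bond, and it joins the carbon bearing the propyl chain to the carbon bearing the trifluoromethyl group, placing these two substituents on neighbouring ring atoms. S8-C7 is the other new bond, and it joins the sulfur end of the nitrile sulfide to the alkyne carbon bearing the hydrogen. The class is one in which two molecules become one; each reaction energy is the difference between the separate, relaxed molecules of the two sides: what the product side has, less what the reactant side has; energies, geometries and harmonic frequencies alike come from B3LYP-D3(BJ)/def2-SVP, gas phase; free energies are for ideal gases at 298.15 K, each species at 1 atm. In electronic energy the reaction energy is -88.0 kcal/mol, in free energy -70.1 kcal/mol: this step's correction comes to +17.9 kcal/mol. By itself the entropy term is +14.9 kcal/mol: of two molecules' translation and rotation only one molecule's is left in the product; beside the entropy term stands +3.0 kcal/mol of zero-point energy and thermal enthalpy. Over 22,021 computed steps of every class in which two molecules become one (up to 28 non-hydrogen atoms), the corrections centre on a median of +18.1 kcal/mol, with four in five between +16.1 kcal/mol and +19.7 kcal/mol; for a step whose class is not counted, that gives: electronic reaction energy plus 18.1 kcal/mol, margin 2.0 kcal/mol. The margin is too narrow for some kinds of joining, though, whose correction is only about 15 kcal/mol. Narrowed to this class (396 counted steps) the median correction is +17.4 kcal/mol and four in five fall between +15.9 kcal/mol and +19.4 kcal/mol; this step lies inside that range. On a further step of the class the estimate of the reaction energy in free energy is its electronic reaction energy plus 17.4 kcal/mol, give or take 2.0 kcal/mol, that range's farthest reach from its median; neither margin says how accurate a reaction energy is at this level: each measures the spread of the correction. On this step, by the count of molecules alone, -88.0 kcal/mol plus 18.1 kcal/mol gives -69.9 kcal/mol, 0.2 kcal/mol from the computed -70.1 kcal/mol: inside the count's margin of 2.0 kcal/mol. With the class's median instead, -88.0 kcal/mol plus 17.4 kcal/mol makes -70.6 kcal/mol, 0.5 kcal/mol away from the computed -70.1 kcal/mol, inside the class's margin of 2.0 kcal/mol; of the two the rule by the count of molecules lands nearer.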